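What did the forecaster have to go on? Only the drawing: `O=[C:6]1[NH:8][C:1](=O)[CH2:3]1>>O=[C:6]=[CH2:3].O=[C:1]=[NH:8]`. The reactant `O=[C:6]1[CH2:3][C:1](=O)[NH:8]1` is a ring of four atoms, C6, N8, C1 and C3, with a carbonyl oxygen on C6 and another on C1. The products are `[CH2:3]=[C:6]=O` and `[NH:8]=[C:1]=O`. It was also told which bonds change: C3-C1 breaks and N8-C6 breaks. No length, no energy and no bond order of the calculation was in view.

How did it get from there to a geometry? The forecaster reasoned that C3-C1 was an ordinary single bond between two carbons and should stretch first and most. It thought that N8-C6 was an amide bond strengthened by the lone pair on nitrogen, and that this bond would keep much of that character at the saddle point. The forecaster pictured the reverse reaction as well, in which nitrogen would add to the central carbon of the ketene and the bond between the two carbons would close last. The long distance was therefore expected at C3-C1 and the short one at N8-C6. For the height of the barrier, the forecaster argued that two single bonds would be traded for two cumulated double bonds, and that opening the small ring would pay for only part of the cost. For the position of the saddle point, it reasoned that one bond would be far along and the other only beginning, so that the whole should come out central.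

What has to be known to test this? The two distances where the path starts come before anything else. The optimised reactant has C3-C1 measuring 1.54 Å at the reactant end of the path and N8-C6 measuring 1.41 Å. The reacting atoms form a ring of four atoms at the saddle point, which carries a single imaginary frequency of 468i cm-1. How long is the bond between the carbons there? The calculation finds C3-C1 measuring 1.85 Å at the transition state. The forecast of 2.15 Å for C3-C1 came out 0.30 Å too long. And the amide bond? The same structure has N8-C6 measuring 2.33 Å. For this second distance, the forecast of 1.75 Å for N8-C6 came out 0.58 Å too short.

A length alone does not say how much bonding is left, and that calls for another quantity. Here bond orders are Wiberg bond orders in the IAO basis and charges are IAO charges, at B3LYP-D3(BJ)/def2-SVP. In these terms the saddle point shows C3-C1 with a bond order of 0.51 at the transition state and N8-C6 with a bond order of 0.14. Expressed as progress, C3-C1 has made 45% of its change in bond order, and N8-C6 has made 87% of its change in bond order. Is one bond moving alone through the saddle point? The mode itself speaks to that: of the stretching of the two breaking bonds in the imaginary mode, C3-C1 makes up 60%. The two remaining ring bonds also respond, with C3-C6 with a bond order of 1.32 at the transition state and N8-C1 with a bond order of 1.60. How far along is the pair of breaking bonds as a whole? The computed bond orders say that on average the two breaking bonds stand at 66% of their change in bond order. On where the saddle point lies, the blind forecast that the transition state would be central does not hold: the transition state is late.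

What remains is the height of the climb, and a convention is needed for it: energies are given in electronic energy at ωB97M-V/def2-TZVP//B3LYP-D3(BJ)/def2-SVP in the gas phase, unless something else is named, and a barrier is counted from the minimum at the reactant end of the path. The path from the ring to the saddle point comes out with a barrier of 49.7 kcal/mol in electronic energy above the minimum at the reactant end of the path at ωB97M-V/def2-TZVP//B3LYP-D3(BJ)/def2-SVP in the gas phase. Against that figure, the blind forecast of 47.0 kcal/mol for the barrier in electronic energy above the minimum at the reactant end of the path at ωB97M-V/def2-TZVP//B3LYP-D3(BJ)/def2-SVP in the gas phase came out 2.7 kcal/mol too low.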